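How high is the wall between this open chain and its closed ring? I write the step down: `C[C:6]#[N+:2][N-:7]/[CH:9]=[N:1]/C(F)F>>C[c:6]1[n:2][n:7][cH:9][n:1]1C(F)F`.

The step drawn here, read from left to right, is a ring closure of an N-imidoyl nitrile imine to a 4H-1,2,4-triazole.

I read the left side atom by atom. C6 carries a methyl group and a triple bond to N2. N2 bears the formal plus charge. N7, next to it, bears the formal minus charge. N7 is joined to C9, which carries one hydrogen and a double bond to N1. N1 carries the difluoromethyl group. So C6 stands at one end of the chain and N1 at the other.

Now the right side. The product has a five-membered ring, and its drawing has no formal charges. One new bond does this: C6-N1 forms. No bond breaks. I settle that and move on to the open questions. How long is C6-N1 at the transition state? How far has it come there? What are the neighbouring bonds doing? Do the two ends of the new bond change their charge on the way?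

I start with distance. The transition state has C6-N1 at 2.41 Å at the transition state, and the path ends with C6-N1 at 1.39 Å at the product end of the path.

A distance alone leaves me short of a measure of bonding, so I turn to bond orders. Bond orders are Wiberg bond orders in the IAO basis and charges are IAO charges, at B3LYP-D3(BJ)/def2-SVP. The new bond carries a C6-N1 bond order of 0.19 at the transition state. C6-N1 has covered 12% of the way to its product bond order.

Next, the rest of the chain. I find a C6-N2 bond order of 2.30, along with an N7-C9 bond order of 1.29 and a C9-N1 bond order of 1.62.

Now the charges, one end at a time. The carbon end goes from 0.11 e on C6 at the reactant end of the path to 0.19 e on C6 at the transition state. The nitrogen end goes from -0.41 e on N1 at the reactant end of the path to -0.40 e on N1 at the transition state.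

Where does that place the saddle point between chain and ring? The transition state is early.

Does anything stop along the way? The path has a single stage.

That leaves the wall itself, and for that I need energies. Barriers are counted from the reactant at its lowest located minimum; unless something else is named they are given in electronic energy with zero-point energy, in the gas phase, at ωB97M-V/def2-TZVP//B3LYP-D3(BJ)/def2-SVP. The chain faces a 4.2 kcal/mol barrier in electronic energy with zero-point energy above the reactant at its lowest located minimum at ωB97M-V/def2-TZVP//B3LYP-D3(BJ)/def2-SVP in the gas phase.

Where does the step end? It closes with a -50.0 kcal/mol reaction energy in electronic energy with zero-point energy between the separate, relaxed molecules of the two sides at ωB97M-V/def2-TZVP//B3LYP-D3(BJ)/def2-SVP in the gas phase.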